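Begin with the frontier orbitals of the reaction `O=[C:1]=[C:8](Cl)Cl.CC(C)(C(F)(F)F)[C:3]#[CH:5]>>CC(C)(C(F)(F)F)[C:3]1=[CH:5][C:8](Cl)(Cl)[C:1]1=O`, in which partner A is `O=[C:1]=[C:8](Cl)Cl`, which bears C1 and C8, and partner B is `[CH:5]#[C:3]C(C)(C)C(F)(F)F`, which bears C3 and C5. For partner A the calculation places the HOMO of partner A at -6.5 eV at B3LYP-D3(BJ)/def2-SVP and the LUMO of partner A at -2.6 eV at B3LYP-D3(BJ)/def2-SVP. Partner B has the HOMO of partner B at -7.8 eV at B3LYP-D3(BJ)/def2-SVP and the LUMO of partner B at 0.7 eV at B3LYP-D3(BJ)/def2-SVP.

Which filled orbital lies closer to which empty one? Here the gap from the HOMO of partner A to the LUMO of partner B at B3LYP-D3(BJ)/def2-SVP, 7.2 eV, is larger than the gap from the HOMO of partner B to the LUMO of partner A at B3LYP-D3(BJ)/def2-SVP, 5.2 eV.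

As drawn, from left to right, this step is a [2+2] cycloaddition of a ketene with an alkyne to a cyclobutenone.

What has to change in the drawn structures? Two bonds form, C1-C3 and C8-C5. C8-C1 drops to a single bond, and the triple bond C3-C5 ends as a double bond. The product holds a four-membered ring. C1 carries the oxygen and C8 the two chlorines. C3 bears a carbon with two methyl groups and the trifluoromethyl group, while C5 bears a hydrogen. Do the two new bonds grow at one pace?

The optimised saddle point has 2.81 Å for C8-C5 and 1.77 Å for C1-C3 at the transition state. How far has each bond come? Bond orders are Wiberg bond orders in the IAO basis and charges are IAO charges, at B3LYP-D3(BJ)/def2-SVP. The calculation has C1-C3 with a bond order of 0.50 at the transition state and C8-C5 with a bond order of 0.12. At the transition state, C8-C5 is less advanced than C1-C3.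

What remains of the bonds that were already there? The same structure has C8-C1 with a bond order of 1.43 at the transition state and C3-C5 with a bond order of 2.34.

Where on the path does this point lie? The saddle point is early, and the two forming bonds have made 31% of their change in bond order on average at the transition state.

Does charge pass from partner B to partner A? At this point partner B has given up 0.27 e of charge at the transition state, and partner A has taken up 0.27 e of charge at the transition state.

What does it cost to bend each partner into shape? Unless something else is named, an energy here is an electronic energy at ωB97M-V/def2-TZVP on geometries from B3LYP-D3(BJ)/def2-SVP in the gas phase and a barrier is counted from the complex of the two partners. For the bending itself, the electronic distortion energy of partner B at B3LYP-D3(BJ)/def2-SVP in the gas phase, 6.5 kcal/mol, is smaller than that of partner A, 26.0 kcal/mol. Set against this stands an electronic interaction energy of -21.8 kcal/mol between the two distorted partners at the transition state at B3LYP-D3(BJ)/def2-SVP in the gas phase.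

How high is the climb from the complex? The calculation arrives at a barrier of 21.5 kcal/mol at ωB97M-V/def2-TZVP//B3LYP-D3(BJ)/def2-SVP in the gas phase, in electronic energy, above the complex of the two partners.

Where does the step end? The path closes with a -53.0 kcal/mol reaction energy at ωB97M-V/def2-TZVP//B3LYP-D3(BJ)/def2-SVP in the gas phase, in electronic energy, between the minima at the two ends of the path.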